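`C[C:1]([C-:5](C#N)[N+:4](c1ccccc1Cl)=[CH2:7])=[O:2]`

A: Both reactions share one core: the methylene carbon C7 double-bonded to N4, the carbon C5 on N4 carrying a cyano group, and on C5 an acetyl group with its carbonyl carbon C1 and oxygen O2. One member as drawn: `C[C:1]([C-:5](C#N)[N+:4](c1ccccc1Cl)=[CH2:7])=[O:2]>>C[C:1]1=[C:5](C#N)[N:4](c2ccccc2Cl)[CH2:7][O:2]1`.

B: What happens to that core?

A: O2 reaches C7, and C7-O2 forms. C1-O2 drops to a single bond, N4-C7 drops to a single bond, and C5-C1 rises to a double bond. The new ring holds O2, C1, C5, N4 and C7.

B: And what differs between the two reactions?

A: The aryl group on N4. One member carries a 2-chlorophenyl group, the other a 3-fluorophenyl group, as in `C=[N+](c1cccc(F)c1)[C-](C#N)C(C)=O`.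

B: Where does that group sit relative to the reacting atoms?

A: On N4, which is bonded to C7, one end of the new bond. The group stands next to an atom that gains a bond.

B: Two questions, then. What does the swap do to the barrier, and what does each transition state look like?

A: Take the barrier. Here, unless something else is named, an energy here is an electronic energy at ωB97M-V/def2-TZVP on geometries from B3LYP-D3(BJ)/def2-SVP in the gas phase and a barrier is counted from the reactant at its lowest located minimum. In the calculation, going from the 2-chlorophenyl member to the 3-fluorophenyl member lowers the barrier in electronic energy above the reactant at its lowest located minimum at ωB97M-V/def2-TZVP//B3LYP-D3(BJ)/def2-SVP in the gas phase by 1.2 kcal/mol, from 5.8 kcal/mol to 4.6 kcal/mol.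

B: Now the transition states. How far has C7-O2 come in each member, and how is that judged?

A: Here, by bond order is meant the Wiberg bond order in the IAO basis, at B3LYP-D3(BJ)/def2-SVP. In the computed structures, the transition state is early in both members. For the new bond, the two members are about the same in the C7-O2 distance and the share of its change in bond order that C7-O2 has made, all at the transition state.

B: Where does each step end, with the ring closed?

A: For the computed ends of the path, the reaction energy in electronic energy between the reactant and the product, each at its lowest located minimum at ωB97M-V/def2-TZVP//B3LYP-D3(BJ)/def2-SVP in the gas phase for the 2-chlorophenyl member, -14.5 kcal/mol, is lower than that for the 3-fluorophenyl member, -13.1 kcal/mol.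

B: And the barriers from the energies that come with the geometries themselves?

A: As computed, the barrier in electronic energy above the reactant at its lowest located minimum at B3LYP-D3(BJ)/def2-SVP in the gas phase for the 2-chlorophenyl member, 7.1 kcal/mol, is higher than that for the 3-fluorophenyl member, 5.8 kcal/mol.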